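`FC(F)(F)[C:7](=[NH:8])[O:3][CH2:6]/[CH:2]=[CH:9]/c1ccco1`

Let us draw it and look at what sits on which atom. C7 carries the trifluoromethyl group and stands between two heteroatoms: a double bond to N8, which bears one hydrogen, and a single bond to O3. From O3 the chain runs to the methylene carbon C6, then on to C2, and C2 is joined by a double bond to C9. C9 bears the furyl ring, attached through the ring carbon next to the ring oxygen. Here is the whole change as we write it on the board: `FC(F)(F)[C:7](=[NH:8])[O:3][CH2:6]/[CH:2]=[CH:9]/c1ccco1>>FC(F)(F)[C:7]([NH:8][C@@H:9](c1ccco1)[CH:2]=[CH2:6])=[O:3]`.

The step drawn here, read from left to right, is a [3,3]-sigmatropic rearrangement of an allylic imidate to an amide (the Overman type).

Let us go along the atoms with a finger. Starting at N8 we pass C7, O3, C6 and C2 and arrive at C9, which makes six atoms in a chain with N8 at one end and C9 at the other. Comparing the two sides of the arrow, N8-C9 forms and O3-C6 breaks. That is one bond formed and one bond broken, and the other four bonds on our list change order. C7-O3 rises to a double bond, and C6-C2 rises to a double bond. N8-C7 drops to a single bond, and C2-C9 drops to a single bond. On the right-hand side, then, N8 sits between C7 and C9 and keeps its hydrogen, O3 is attached to C7 alone, and C6 has become the methylene end of a new alkene. The trifluoromethyl group and the furyl ring stay on the carbons that carried them. At the transition state the reacting atoms form a ring of six atoms, and its shape is a chair.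

What would one expect from the drawing alone? The forecaster reasoned that the furyl ring on C9 would stabilise positive charge building at that carbon as the carbon-oxygen bond loosens. It expected O3-C6 to break ahead of the formation of N8-C9. The forecaster expected one stage, with a single transition state and no intermediate between the two ends. The forecaster judged that bond breaking in front and bond formation lagging would give roughly balanced progress overall, and it expected a central transition state. The forecaster reasoned from the pull of the trifluoromethyl group and the stabilising furyl ring to a barrier figure of its own.

Now we take the molecule from the reactant end toward the product end, and we agree on our terms as we set off. What follows is electronic energy at B3LYP-D3(BJ)/def2-SVP in the gas phase wherever nothing else is named, with each barrier counted from the minimum at the reactant end of the path. Bond orders are Wiberg bond orders in the IAO basis.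

Where along the way does the top of the climb come? The transition state comes at 44% of the stretch of the path in which the bonds change. Let us stop there and look at the gap between N8 and C9 and at the link between O3 and C6. At 44% of the stretch of the path in which the bonds change the electronic energy at B3LYP-D3(BJ)/def2-SVP in the gas phase is 30.1 kcal/mol above the minimum at the reactant end of the path, with N8-C9 at 2.30 Å (bond order 0.24), O3-C6 at 2.14 Å (0.26).

How high is this pass? The climb comes out as a 30.1 kcal/mol barrier in electronic energy above the minimum at the reactant end of the path at B3LYP-D3(BJ)/def2-SVP in the gas phase. Beside it we write a 35.9 kcal/mol barrier in electronic energy above the minimum at the reactant end of the path at ωB97M-V/def2-TZVP//B3LYP-D3(BJ)/def2-SVP in the gas phase. On the height, the blind forecast of 30.0 kcal/mol for the barrier in electronic energy above the minimum at the reactant end of the path at B3LYP-D3(BJ)/def2-SVP in the gas phase came out 0.1 kcal/mol too low, which counts as a hit. The blind forecast that the transition state would be central holds: judged by how far the bond changes have come, the transition state is central.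

Do the two bonds change in step, or one after the other? O3-C6 is further along than N8-C9 at the transition state. Bond by bond, O3-C6 reaches half of its change at 30% of the stretch of the path in which the bonds change, and N8-C9 reaches half of its change at 65% of that stretch. Turning to the order of events, the blind forecast that O3-C6 would change before N8-C9 along the path holds: along the path O3-C6 changes before N8-C9.

How many stages do we count on the whole path? The forecast that the path would run in one stage holds: the path runs in one stage.

Let us move to a point on the far side of the top. This time we look to the new bond between N8 and C9, and to whatever is left between O3 and C6. At 96% of the stretch of the path in which the bonds change the electronic energy at B3LYP-D3(BJ)/def2-SVP in the gas phase is 11.8 kcal/mol above the minimum at the reactant end of the path, with N8-C9 at 1.61 Å (bond order 0.84), O3-C6 at 2.57 Å (0.02). The point at 96% of that stretch is not the path's end: its energy stands 22.4 kcal/mol above the minimum at the product end of the path. Overall we have a -10.6 kcal/mol reaction energy in electronic energy between the minima at the two ends of the path at B3LYP-D3(BJ)/def2-SVP in the gas phase.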